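`O=[C:5]1[CH:3]=[C:6](Cl)[C@H:7]1Oc1ccccc1`

One bond has to be broken and none has to be made between atoms that were apart: C5-C7 breaks, and the ring opens at the link between the carbonyl carbon and the saturated ring carbon next to it. The three other changes are changes of bond order among the same four ring atoms. C5-C3 rises to a double bond, C6-C7 rises to a double bond, and C3-C6 drops to a single bond. The whole change, with its labels, is `O=[C:5]1[CH:3]=[C:6](Cl)[C@H:7]1Oc1ccccc1>>O=[C:5]=[CH:3]/[C:6](Cl)=[CH:7]\Oc1ccccc1`.

The reactant, `O=[C:5]1[CH:3]=[C:6](Cl)[C@H:7]1Oc1ccccc1`, is a ketone built on a four-membered carbon ring that also contains one carbon-carbon double bond. Around the ring, C5 is the carbonyl carbon, C3 carries one hydrogen, C6 carries the chlorine, and C7 carries one hydrogen and the phenoxy group, bound through its oxygen. C7 is the one saturated ring carbon and the one stereocentre of the molecule. The phenoxy group therefore stands directly on one end of the bond that breaks, the carbonyl oxygen stands on the other end, and the chlorine is on the ring atom next to C7.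

The product, `O=[C:5]=[CH:3]/[C:6](Cl)=[CH:7]\Oc1ccccc1`, is an open chain with no four-membered ring left. Its carbonyl oxygen, C5 and C3 form a cumulated unit, with a double bond on each side of C5. C3 keeps its hydrogen, C6 keeps the chlorine, and C7 keeps its hydrogen and the phenoxy group, which now stands at the end of the chain. C7 is no longer a stereocentre. The phenyl ring and its link to oxygen are drawn the same on both sides, and every atom of the reactant is present in the product: one molecule becomes an isomer of itself.

This reaction's class has a card, which rests on 35 reactions of our own computing; each is, as drawn, an electrocyclic ring opening of a cyclobutenone to a vinylketene, and has a path that joins its two ends; all of them have a group bound through O, N, S or Se as their varied group, and have 12 to 16 non-hydrogen atoms in all. A barrier counts from the minimum at the reactant end of the path; all energies are electronic, at ωB97M-V/def2-TZVP//B3LYP-D3(BJ)/def2-SVP in the gas phase. The card's median barrier is 28.8 kcal/mol, and eight of ten of its barriers lie between 22.3 kcal/mol and 35.6 kcal/mol. As an estimate for a member left out, the median of the others has a mean absolute error of 4.4 kcal/mol; for 31% of the members it lies within two kcal/mol. For this reaction the estimate, the median of the other members, is 28.7 kcal/mol. Its calculated barrier is 32.8 kcal/mol. Among the card's barriers this one lies inside the span that holds eight of ten. The estimate is 4.1 kcal/mol too low; this miss is about as large as the card's mean error, 4.4 kcal/mol. At the saddle point, for C5-C7 eight of ten of the card's reactions have 2.11 Å to 2.20 Å, the card estimates 2.16 Å, and the calculation gives 2.13 Å. By how far its bonds have changed, this is a central transition state.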